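One reactant is ethene, `C=[CH2:4]`, whose carbon C4 carries H4, a second hydrogen and a double bond to a methylene end. The other is `[H]/N=[C:6](\N)[N:7](N)O`, whose carbon C6 carries a doubly bonded imine nitrogen, an amino group and N7, and whose N7 carries an amino group and a hydroxyl group. With labels, the reaction is `C=[CH2:4].[H]/N=[C:6](\N)[N:7](N)O>>[H]/N=[CH:6]\N.C=[CH:4][N:7](N)O`. The steps classed with this one are steps that start from two molecules, taken from a public data set and computed anew; they share one pattern of bonds with it: a carbon-hydrogen bond forms, a carbon-nitrogen bond forms, a carbon-hydrogen bond breaks and a carbon-nitrogen bond breaks. The sorting looks at the changing bonds and at which of them share an atom, at nothing beyond in the molecules; the members hold up to 9 non-hydrogen atoms. As drawn, both molecules are neutral, and each reacting carbon is part of a double bond: C4 to carbon, C6 to nitrogen. C4 bears no heteroatom in the reactant, whereas C6 bears three nitrogen atoms. C4-H4 breaks and N7-C6 breaks. C6-H4 forms and N7-C4 forms. H4 passes from C4 to C6, and N7 passes from C6 to C4. At the saddle point, C4, H4, C6 and N7 make up a ring of four atoms. In the products, C6 bears the former H4 beside its imine nitrogen and amino group in `[H]/N=C\N`, and C4 bears N7, with its amino and hydroxyl groups, in `C=CN(N)O`. Barriers from the separated molecules, in electronic energy, in the gas phase, on geometries optimised at B3LYP-D3(BJ)/def2-SVP. 87.9 kcal/mol at M06-2X/def2-TZVP, 88.8 kcal/mol at ωB97M-V/def2-TZVP: this step's barrier moves by +0.9 kcal/mol between the two. In its class, 60 steps computed alike, the same change comes to +1.0 kcal/mol in the median and to between -0.5 kcal/mol and +1.5 kcal/mol in eight of ten: this step lies inside that span. Here the allowance outweighs the class's median move, +1.0 kcal/mol; the barrier at ωB97M-V/def2-TZVP of a next step computed alike is estimated by its barrier at M06-2X/def2-TZVP with the class's median added, give or take 1.5 kcal/mol: eight of ten or more of the counted steps lay inside. On this step itself the barrier at M06-2X/def2-TZVP lies 0.9 kcal/mol from the one at ωB97M-V/def2-TZVP; the median added brings it to 88.9 kcal/mol, 0.1 kcal/mol away: within the allowance. This step is itself among the 60 steps counted.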